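What is the barrier of the step `C[C:9]#[N+:4][N-:8][C:3](c1ccccc1F)=[CH2:6]>>C[C:9]1=[N:4][N:8]=[C:3](c2ccccc2F)[CH2:6]1`, and how does that figure depend on the kind of energy and on the level of theory?

One bond has to be made: C9-C6 forms, and no bond breaks. Beside it, C9-N4 drops to a double bond, N8-C3 rises to a double bond, and C3-C6 drops to a single bond. The reactant is an open chain of C9, N4, N8, C3 and C6, with a plus charge on N4 and a minus charge on N8. A methyl group stands on C9 and a fluorophenyl group on C3. C6 is a methylene end, and C9 is the other end of the chain. The two ends join, so a ring closes and both formal charges disappear. The product carries no formal charge and has a five-membered ring.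

The step drawn here, read from left to right, is a 1,5-electrocyclisation of an N-vinyl nitrile imine.

That leaves the energies open. How high does the saddle point stand above the reactant? How does that height move from one kind of energy to the next? How does it move when the same geometries are taken to other levels?

Barriers are counted from the reactant at its lowest located minimum; unless something else is named they are given in electronic energy, in the gas phase, at ωB97M-V/def2-TZVP//B3LYP-D3(BJ)/def2-SVP. The calculation finds for this step a barrier of 15.1 kcal/mol in electronic energy above the reactant at its lowest located minimum at ωB97M-V/def2-TZVP//B3LYP-D3(BJ)/def2-SVP in the gas phase.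

Zero-point energy is the vibrational energy that a molecule retains even in its lowest vibrational state. With that term the step has a barrier of 14.2 kcal/mol in electronic energy with zero-point energy above the reactant at its lowest located minimum at ωB97M-V/def2-TZVP//B3LYP-D3(BJ)/def2-SVP in the gas phase. Going from electronic energy to electronic energy with zero-point energy at B3LYP-D3(BJ)/def2-SVP in the gas phase moves the barrier, counted from the reactant at its lowest located minimum, by 0.9 kcal/mol, which counts as about the same.

Enthalpy is the next kind, and here the step shows a barrier of 13.6 kcal/mol in enthalpy above the reactant at its lowest located minimum at ωB97M-V/def2-TZVP//B3LYP-D3(BJ)/def2-SVP in the gas phase. Going from electronic energy to enthalpy at B3LYP-D3(BJ)/def2-SVP in the gas phase lowers the barrier, counted from the reactant at its lowest located minimum, by 1.5 kcal/mol.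

Free energy comes next, and the harmonic treatment gives a barrier of 16.5 kcal/mol in free energy (harmonic, 1 atm) above the reactant at its lowest located minimum at ωB97M-V/def2-TZVP//B3LYP-D3(BJ)/def2-SVP in the gas phase. Going from electronic energy to free energy (harmonic, 1 atm) at B3LYP-D3(BJ)/def2-SVP in the gas phase raises the barrier, counted from the reactant at its lowest located minimum, by 1.4 kcal/mol. The treatment of the low modes brings a barrier of 15.4 kcal/mol in free energy (low modes after Grimme, 1 atm) above the reactant at its lowest located minimum at ωB97M-V/def2-TZVP//B3LYP-D3(BJ)/def2-SVP in the gas phase. Going from electronic energy to free energy (low modes after Grimme, 1 atm) at B3LYP-D3(BJ)/def2-SVP in the gas phase moves the barrier, counted from the reactant at its lowest located minimum, by 0.3 kcal/mol, which counts as about the same.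

Turning to the standard state, the harmonic treatment shows a barrier of 16.5 kcal/mol in free energy (harmonic, 1 M) above the reactant at its lowest located minimum at ωB97M-V/def2-TZVP//B3LYP-D3(BJ)/def2-SVP in the gas phase. With the low modes treated as before, the step has a barrier of 15.4 kcal/mol in free energy (low modes after Grimme, 1 M) above the reactant at its lowest located minimum at ωB97M-V/def2-TZVP//B3LYP-D3(BJ)/def2-SVP in the gas phase.

The geometries now stay fixed, and only the level of the energy changes. With the saddle point and the minima on both sides kept as optimised at B3LYP-D3(BJ)/def2-SVP, the barrier in electronic energy above the reactant at its lowest located minimum in the gas phase comes to 19.7 kcal/mol at B3LYP-D3(BJ)/def2-SVP, 18.6 kcal/mol at M06-2X/6-31G(d), 19.4 kcal/mol at M06-2X/def2-TZVP, 17.2 kcal/mol at ωB97X-D/def2-TZVP and 15.1 kcal/mol at ωB97M-V/def2-TZVP. Each other level has a shift of its own against the level of the geometries. In electronic energy in the gas phase, the change from B3LYP-D3(BJ)/def2-SVP to M06-2X/6-31G(d)//B3LYP-D3(BJ)/def2-SVP lowers the barrier, counted from the reactant at its lowest located minimum, by 1.1 kcal/mol. Next, in electronic energy in the gas phase, the change from B3LYP-D3(BJ)/def2-SVP to M06-2X/def2-TZVP//B3LYP-D3(BJ)/def2-SVP moves the barrier, counted from the reactant at its lowest located minimum, by 0.3 kcal/mol, which counts as about the same. Finally, in electronic energy in the gas phase, the change from B3LYP-D3(BJ)/def2-SVP to ωB97X-D/def2-TZVP//B3LYP-D3(BJ)/def2-SVP lowers the barrier, counted from the reactant at its lowest located minimum, by 2.5 kcal/mol.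

What remains is where the step leads. The step has a -50.3 kcal/mol reaction energy in electronic energy between the minima at the two ends of the path at ωB97M-V/def2-TZVP//B3LYP-D3(BJ)/def2-SVP in the gas phase. The calculation also gives a -40.7 kcal/mol reaction energy in electronic energy between the minima at the two ends of the path at B3LYP-D3(BJ)/def2-SVP in the gas phase.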